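`CC(=O)[N-:7]/[N+:3](C)=[N:4]/C.CO[C:2](C)=[CH2:6]>>CO[C@:2]1(C)[N:7](C(C)=O)[N:3](C)[N:4](C)[CH2:6]1`

`CC(=O)[N-:7]/[N+:3](C)=[N:4]/C.C[C:2](CC#N)=[CH2:6]>>CC(=O)[N:7]1[N:3](C)[N:4](C)[CH2:6][C@:2]1(C)CC#N`

The pair shown is made of two reactions of a single class: each time, from left to right as drawn, a 1,3-dipolar cycloaddition of an azimine to an alkene.

The methoxy member and the cyanomethyl member share their azimine on the left-hand side, a chain of three nitrogens in which N7 bears an acetyl group and the formal negative charge, N3 a methyl group and the formal positive charge, and N4 a methyl group, with a double bond between N4 and N3. Beside it, in each member, stands an alkene whose double bond joins the methylene end C6 to C2, and C2 also carries a methyl group. The right-hand side of each member is one uncharged molecule with a five-membered ring, running N7, N3, N4, C6, C2. Two bonds stand there that the left-hand side has not: N4-C6 and N7-C2 are new bonds. N4-N3 drops to a single bond, C6-C2 drops to a single bond, and the formal charges on N3 and N7 are gone; no bond between two atoms is gone. The one group that is changed stands on C2 on both sides, on an atom whose bonds change: in the methoxy member it is a methoxy group, bound through its oxygen, and in the cyanomethyl member a cyanomethyl group, bound through its methylene carbon, which lies between C2 and the cyano group.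

The level B3LYP-D3(BJ)/def2-SVP and the gas phase are common to the four reaction energies; the structures of reactants and products were optimised once, at B3LYP-D3(BJ)/def2-SVP, and their harmonic frequencies come from that level too; one definition serves both members: right-hand side less left-hand side, taken between the separate, relaxed molecules of the two sides; a difference of 1.0 kcal/mol or less is too close to call; above that, the lower reaction energy is the more negative or less positive one; in the zero-point-corrected energy each molecule's electronic energy is raised by the zero-point energy of its harmonic vibrations.

The methoxy member's reaction energy in electronic energy amounts to -43.9 kcal/mol, the cyanomethyl member's to -45.3 kcal/mol; the cyanomethyl member's reaction energy is the lower of the two, by 1.4 kcal/mol.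

The methoxy member has a reaction energy of -39.6 kcal/mol in the zero-point-corrected energy, the cyanomethyl member one of -40.6 kcal/mol, 1.0 kcal/mol from each other: no lower member is named.

The difference, the cyanomethyl member's reaction energy less the methoxy member's, is itself a reaction energy: that of a formal exchange, the cyanomethyl member's reaction run forwards and the methoxy member's run backwards.

Between electronic energy and the zero-point-corrected energy the shifts in reaction energy are +4.3 kcal/mol for the methoxy member, +4.7 kcal/mol for the cyanomethyl member; the difference reads -1.4 kcal/mol in electronic energy and -1.0 kcal/mol in the zero-point-corrected energy and so changes by 0.4 kcal/mol.

In this class, where 300 pairs of 222 reactions are counted, a reaction energy shifts by 4.7 kcal/mol in the median, a difference by 0.2 kcal/mol (sizes only); eight in ten differences change by 0.4 kcal/mol at most; for the 235 pairs that can be ranked in electronic energy, the ranking in the zero-point-corrected energy is the same in 228, reversed in none and too close to call in 7; this pair is one of the pairs counted for the class.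

If a further pair from the class is to be judged, the difference in electronic energy is kept as the estimate in the zero-point-corrected energy, with 0.4 kcal/mol either way covering eight cases out of ten; of the 235 ranked pairs the ranking survives in 228; for a single reaction energy the median shift is 4.7 kcal/mol: at least twice a difference's 0.2 kcal/mol; what is measured is the change of the kind of energy, not the error of the harmonic treatment.

Carried over unchanged, this pair's difference would be off by 0.4 kcal/mol, within the 0.4 kcal/mol allowed; in electronic energy the lower reaction energy belongs to the cyanomethyl member; in the zero-point-corrected energy the call is too close.

How often such an estimate holds was counted on some computed cases of the class; for further cases it may hold less often.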